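The bonds to be made and broken are read from `COc1cccc([C:2]2=[C:1](Cl)[CH2:5][C:4](=[O:3])[CH2:8]2)c1>>COc1cccc([C:2]([C:1](Cl)=[CH2:5])=[CH2:8])c1.[C-:4]#[O+:3]`. As drawn, from left to right, this step is a cheletropic loss of carbon monoxide from a cyclic ketone to a diene. C5-C4 and C8-C4 are the two bonds that break, and both belong to the carbonyl carbon C4, which is double-bonded to O3 in the reactant. This reactant is a cyclic ketone with a five-membered ring that runs C2, C1, C5, C4, C8 and back to C2. C4 stands between the methylene carbons C5 and C8, each of which carries two hydrogens, and C1-C2 is the one double bond of the ring. C1 bears a chlorine atom, and C2 bears a meta-methoxyphenyl group. The product side has two separate molecules. One is an open-chain diene whose four-carbon backbone runs C5, C1, C2, C8, with C5 and C8 as its terminal methylene carbons. The other is carbon monoxide, which consists of C4 and O3 alone and is drawn with a triple bond, a formal negative charge on C4 and a formal positive charge on O3. No bond is drawn between two atoms that are unbonded in the reactant: each new multiple bond lies between atoms that are joined on the reactant side. C5-C1 rises to a double bond. C2-C8 rises to a double bond. C1-C2 drops to a single bond, and it links the two double bonds of the diene. C4-O3 rises from a double bond to a triple bond. A reaction energy is the difference between the separate, relaxed molecules of the two sides; the two levels differ in how the energy is computed, not in the structures: the geometries are those of B3LYP-D3(BJ)/def2-SVP; the energies are electronic, in the gas phase. This step's reaction energy reads 25.0 kcal/mol at M06-2X/def2-TZVP and 26.0 kcal/mol at ωB97M-V/def2-TZVP, a shift of +1.0 kcal/mol. Within the class, over 454 counted steps, the same change of level shifts the reaction energy by +1.8 kcal/mol in the median, by +1.0 kcal/mol to +2.6 kcal/mol in eight of ten; this step is among those counted and lies at the lower end of that span. With a further step of this class in hand, the estimate of the reaction energy at ωB97M-V/def2-TZVP is the value at M06-2X/def2-TZVP plus 1.8 kcal/mol, with a margin of 0.8 kcal/mol, as far as that span reaches from the median; such a margin covers the move from one level to the other and says nothing of the error left at the second. On this step: 25.0 kcal/mol plus 1.8 kcal/mol gives 26.8 kcal/mol, against 26.0 kcal/mol at ωB97M-V/def2-TZVP, 0.8 kcal/mol away, inside the margin.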